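The forecaster saw the structures, the bonds that change, the level of theory, the medium and the question asked. It saw no number from the calculation, neither an energy nor a length nor an orbital energy. The step as drawn is `COC(=O)[C:3]#[N+:6][N-:2]C.C[Si](C)(C)[C:1]#[CH:7]>>COC(=O)[c:3]1[n:6][n:2](C)[cH:7][c:1]1[Si](C)(C)C`. As drawn, from left to right, this step is a 1,3-dipolar cycloaddition of a nitrile imine to an alkyne. Partner A is `C[N-:2][N+:6]#[C:3]C(=O)OC`, which bears N2, C3 and N6, and partner B is `[CH:7]#[C:1][Si](C)(C)C`, which bears C1 and C7.

The structures can be read atom by atom. In partner A a chain of three atoms runs from C3 through N6 to N2. C3 carries the ester group, N2 carries a methyl group, and the drawing places a formal positive charge on N6 and a formal negative charge on N2. In partner B a triple bond joins C1 and C7. C1 carries the trimethylsilyl group and C7 carries a hydrogen. The new bonds are C3-C1 and N2-C7, and the drawn product is a ring of five atoms: C3, N6, N2, C7 and C1.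

From these structures the forecaster reasoned that the ester group would pull electron density out of the dipole and leave C3 as the more electrophilic end. It expected the alkyne to push its pi density toward C3. The forecaster concluded that C3-C1 should be noticeably shorter than N2-C7 at the transition state. The forecaster argued that the trimethylsilyl group on C1 should keep C3-C1 somewhat stretched. The forecaster judged that a terminal alkyne with a silyl group would be a weakly activated partner, and it expected the reactivity of the dipole to carry the reaction. A barrier above those of highly activated partners was expected, one that should stay comfortably accessible from the complex of the two partners. The forecaster pictured both new bonds still long at the transition state, with the ring far from formed and the linear dipole only starting to bend. It concluded that the transition state should be central.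

The calculation begins with the frontier orbitals. Partner A has the HOMO of partner A at -6.5 eV at B3LYP-D3(BJ)/def2-SVP and the LUMO of partner A at -1.3 eV at B3LYP-D3(BJ)/def2-SVP. Partner B has the HOMO of partner B at -7.5 eV at B3LYP-D3(BJ)/def2-SVP and the LUMO of partner B at 0.5 eV at B3LYP-D3(BJ)/def2-SVP. Across the two partners, the gap from the HOMO of partner B to the LUMO of partner A at B3LYP-D3(BJ)/def2-SVP, 6.2 eV, is smaller than the gap from the HOMO of partner A to the LUMO of partner B at B3LYP-D3(BJ)/def2-SVP, 7.0 eV.

Next comes the height of the path. Unless something else is named, barriers are counted from the complex of the two partners and given in electronic energy, in the gas phase, at ωB97M-V/def2-TZVP//B3LYP-D3(BJ)/def2-SVP. On that footing the calculation arrives at a barrier of 11.4 kcal/mol at ωB97M-V/def2-TZVP//B3LYP-D3(BJ)/def2-SVP in the gas phase, in electronic energy, above the complex of the two partners. The blind forecast of 13.0 kcal/mol for the barrier in electronic energy above the complex of the two partners at ωB97M-V/def2-TZVP//B3LYP-D3(BJ)/def2-SVP in the gas phase was 1.6 kcal/mol too high, which counts as a hit. The step as a whole comes with a -107.8 kcal/mol reaction energy at ωB97M-V/def2-TZVP//B3LYP-D3(BJ)/def2-SVP in the gas phase, in electronic energy, between the minima at the two ends of the path. Between the two ends, the path runs in one stage.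

The geometry of the saddle point can now be taken one new bond at a time. On the carbon end of the ring, the optimised structure has C3-C1 at 2.41 Å at the transition state. The forecast of 2.20 Å for C3-C1 was 0.21 Å too short. On the nitrogen end, the same structure shows N2-C7 at 2.38 Å. The forecast of 2.38 Å for N2-C7 was exactly right, which counts as a hit. The closed ring has C3-C1 at 1.43 Å at the product end of the path and N2-C7 at 1.37 Å.

For the electron distribution, charges are IAO charges and bond orders are Wiberg bond orders in the IAO basis, at B3LYP-D3(BJ)/def2-SVP. The two forming bonds appear as C3-C1 with a bond order of 0.21 at the transition state and N2-C7 with a bond order of 0.19. Within the chain of partner A the calculation has N6-N2 with a bond order of 1.54 and C3-N6 with a bond order of 2.00, and partner B contributes C1-C7 with a bond order of 2.67.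

The charges on the reacting atoms come next, partner by partner. Partner A starts with C3 with a charge of -0.07 e at the reactant end of the path and N2 with a charge of -0.23 e. Its atoms at the transition state are C3 with a charge of -0.03 e at the transition state and N2 with a charge of -0.17 e. Partner B starts with C1 with a charge of -0.33 e at the reactant end of the path and C7 with a charge of -0.21 e. Its atoms at the transition state are C1 with a charge of -0.34 e at the transition state and C7 with a charge of -0.18 e.

The remaining question is the position of the saddle point along the path. Counted by bond order, C3-C1 has made 16% of its change in bond order, and N2-C7 has made 14% of its change in bond order. C3-C1 and N2-C7 are about equally far along at the transition state. On average the two forming bonds stand at 15% of their change in bond order at the transition state. The blind forecast that the transition state would be central does not hold: this is an early transition state.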